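`COc1ccc(-[n:7]2[n:1][n:3][c:9](C)[n:5]2)cc1`

Notes to self on one tetrazole. The ring has five atoms, four nitrogens and one carbon. N7 is bonded to N1 and N5, N1 to N3, N3 to C9, and C9 to N5. The para-methoxyphenyl group sits on N7, and a methyl group sits on C9. The step as drawn is `COc1ccc(-[n:7]2[n:1][n:3][c:9](C)[n:5]2)cc1>>COc1ccc([N-:7][N+:5]#[C:9]C)cc1.[N:1]#[N:3]`. As drawn, from left to right, this step is a loss of dinitrogen from a 2-substituted tetrazole to a nitrile imine. Reading the two sides against each other, C9-N3 breaks and N7-N1 breaks in the same step. N1 and N3 leave as dinitrogen, while N7, N5 and C9 remain as a chain with the aryl group at one end and the methyl group at the other. As drawn, N7 carries the negative charge and N5 the positive one.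

How hard should that be? The forecaster reasoned that the ring would have to give up its delocalization. It reasoned that the two breaking sigma bonds would get little back until the departing unit neared a triple bond. The para-methoxyphenyl group was thought to help by donating into N7, and the methyl group should give weak stabilization at the cationic end. For the products, the forecaster assumed that the triple bond of dinitrogen and the nitrile-like bond between N5 and C9 would only partly repay what was lost. It expected the step to be endothermic, with the nitrile imine a reactive, high-energy species.

For everything below, energies are given in electronic energy at ωB97M-V/def2-TZVP//B3LYP-D3(BJ)/def2-SVP in the gas phase and a barrier is counted from the minimum at the reactant end of the path, unless something else is named. The calculation places the saddle point at a barrier of 47.9 kcal/mol above the minimum at the reactant end of the path, in electronic energy at ωB97M-V/def2-TZVP//B3LYP-D3(BJ)/def2-SVP in the gas phase. As for the climb itself, the blind forecast of 42.0 kcal/mol for the barrier in electronic energy above the minimum at the reactant end of the path at ωB97M-V/def2-TZVP//B3LYP-D3(BJ)/def2-SVP in the gas phase turned out 5.9 kcal/mol too low.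

Now the other things that can go by the name of barrier for this one saddle point. Zero-point energy comes in with a barrier of 44.2 kcal/mol above the minimum at the reactant end of the path, in electronic energy with zero-point energy at ωB97M-V/def2-TZVP//B3LYP-D3(BJ)/def2-SVP in the gas phase. Enthalpy comes next, with a barrier of 44.9 kcal/mol above the minimum at the reactant end of the path, in enthalpy at ωB97M-V/def2-TZVP//B3LYP-D3(BJ)/def2-SVP in the gas phase. The free energy of activation is the difference in free energy between the saddle point and the reactant minimum, the quantity that enters a transition-state rate expression. The harmonic treatment gives a barrier of 43.6 kcal/mol above the minimum at the reactant end of the path, in free energy (harmonic, 1 atm) at ωB97M-V/def2-TZVP//B3LYP-D3(BJ)/def2-SVP in the gas phase. The low modes get their own treatment in a barrier of 43.6 kcal/mol above the minimum at the reactant end of the path, in free energy (low modes after Grimme, 1 atm) at ωB97M-V/def2-TZVP//B3LYP-D3(BJ)/def2-SVP in the gas phase. The other standard state gives a barrier of 43.6 kcal/mol above the minimum at the reactant end of the path, in free energy (harmonic, 1 M) at ωB97M-V/def2-TZVP//B3LYP-D3(BJ)/def2-SVP in the gas phase, and with the low-mode treatment it gives a barrier of 43.6 kcal/mol above the minimum at the reactant end of the path, in free energy (low modes after Grimme, 1 M) at ωB97M-V/def2-TZVP//B3LYP-D3(BJ)/def2-SVP in the gas phase.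

Next, the same geometries under other levels. With the saddle point and the minima on both sides kept as optimised at B3LYP-D3(BJ)/def2-SVP, the barrier in electronic energy above the minimum at the reactant end of the path in the gas phase comes to 40.1 kcal/mol at B3LYP-D3(BJ)/def2-SVP, 36.7 kcal/mol at B3LYP-D3(BJ)/def2-TZVP, 48.6 kcal/mol at PBE0-D3(BJ)/def2-SVP and 47.9 kcal/mol at ωB97M-V/def2-TZVP. For the basis set, set against B3LYP-D3(BJ)/def2-SVP, B3LYP-D3(BJ)/def2-TZVP//B3LYP-D3(BJ)/def2-SVP lowers the barrier, counted from the minimum at the reactant end of the path, by 3.4 kcal/mol; both barriers are in electronic energy in the gas phase. For the functional, set against B3LYP-D3(BJ)/def2-SVP, PBE0-D3(BJ)/def2-SVP//B3LYP-D3(BJ)/def2-SVP raises the barrier, counted from the minimum at the reactant end of the path, by 8.5 kcal/mol; both barriers are in electronic energy in the gas phase.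

Where does the step lead? The step has a reaction energy that comes to 20.4 kcal/mol between the minima at the two ends of the path, in electronic energy at B3LYP-D3(BJ)/def2-SVP in the gas phase. It also has a reaction energy that comes to 22.4 kcal/mol between the minima at the two ends of the path, in electronic energy at ωB97M-V/def2-TZVP//B3LYP-D3(BJ)/def2-SVP in the gas phase. The blind forecast of 14.0 kcal/mol for the reaction energy in electronic energy between the minima at the two ends of the path at ωB97M-V/def2-TZVP//B3LYP-D3(BJ)/def2-SVP in the gas phase turned out 8.4 kcal/mol too low.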